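Let us put the two molecules on the board: the cyclopropyl member, `C[C@]1(C2CC2)C[C@@H:8]2[N:5]=[N:1][C@H:3]1[CH:4]=[N:6]2`, and beside it the methyl member, `CC1(C)C[C@H:8]2[N:5]=[N:1][C@@H:3]1[CH:4]=[N:6]2`. Each carries a ring carbon with two groups on it, and that carbon is bonded directly to C3 and, through a methylene, to C8. In the methyl member it holds two methyl groups; in the cyclopropyl member it holds one methyl group and one cyclopropyl group. Nothing else differs. Now the reaction, as drawn for the cyclopropyl member: `C[C@]1(C2CC2)C[C@@H:8]2[N:5]=[N:1][C@H:3]1[CH:4]=[N:6]2>>C[C@]1(C2CC2)C[CH:8]=[N:6][CH:4]=[CH:3]1.[N:1]#[N:5]`. C3-N1 and N5-C8 break, two bonds in all, and what remains is a ring of six atoms, `C[C@@]1(C2CC2)[CH:3]=[CH:4][N:6]=[CH:8]C1`, beside `N#N`. The carbon we changed breaks no bond of its own. It stands next to C3 and two bonds away from C8.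

We have open questions, then. What does the change do to the barrier? Does it touch C3-N1 and N5-C8 alike? Where does the step end?

Take the barrier to begin with. Barriers are counted from the reactant at its lowest located minimum; unless something else is named they are given in electronic energy, in the gas phase, at ωB97M-V/def2-TZVP//B3LYP-D3(BJ)/def2-SVP. In the calculation, going from the methyl member to the cyclopropyl member raises the barrier in electronic energy above the reactant at its lowest located minimum at ωB97M-V/def2-TZVP//B3LYP-D3(BJ)/def2-SVP in the gas phase by 1.4 kcal/mol, from 11.7 kcal/mol to 13.1 kcal/mol.

Now we look inside each transition state. By bond order is meant the Wiberg bond order in the IAO basis, by charge the IAO charge, at B3LYP-D3(BJ)/def2-SVP. The changed carbon is bonded to C3. The bond to ask about next is C3-N1, and then N5-C8. How do these two stand relative to each other in the cyclopropyl member? Here C3-N1 and N5-C8 are about equally far along at the transition state of the cyclopropyl member. And in the methyl member? Here C3-N1 and N5-C8 are about equally far along at the transition state of the methyl member. What happens when we set the two members side by side, bond by bond and atom by atom? We find that the two members are about the same in the share of its change in bond order that C3-N1 has made, the share of its change in bond order that N5-C8 has made, the charge on C3, the charge on N1, the charge on N5 and the charge on C8, all at the transition state.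

Where on the path do these saddle points sit? The computed answer is that the transition state is early in both members. And where does the path end? At the products, the reaction energy in electronic energy between the separate, relaxed molecules of the two sides at ωB97M-V/def2-TZVP//B3LYP-D3(BJ)/def2-SVP in the gas phase for the methyl member, -34.0 kcal/mol, and that for the cyclopropyl member, -34.2 kcal/mol, are about the same.

One line remains for the board, the barriers from the geometry calculations: the barrier in electronic energy above the reactant at its lowest located minimum at B3LYP-D3(BJ)/def2-SVP in the gas phase for the cyclopropyl member, 9.4 kcal/mol, is higher than that for the methyl member, 8.2 kcal/mol.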